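`N[CH2:1][C-:7]=[NH2+:8]`

Two bonds carry the reaction: C7-H1 forms and C1-H1 breaks. The reactant is `N[CH2:1][C-:7]=[NH2+:8]` and the product is `N/[CH:1]=[CH:7]/[NH2:8]`. In the reactant, C1 is a saturated carbon that bears an amino group, two hydrogen atoms and the neighbouring carbon C7. C7 is drawn with a formal negative charge and a double bond to N8, which carries the formal positive charge and two hydrogen atoms. H1 is one of the hydrogens on C1, and it has to move to the adjacent carbon. C1, H1 and C7 are the only atoms involved in the transfer, so the reacting atoms close a ring of three atoms at the transition state. In the product, the former H1 stands on C7 and both formal charges are gone. As drawn, N8-C7 drops to a single bond, and C1-C7 rises to a double bond, with an amino group at each end of the new alkene.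

The drawn structures leave several things open. How are the two bonds to H1 distributed at different places along the path? Where in the stretch of bond change does the transition state lie? How high is the barrier? Does the hydrogen leave C1 and reach C7 in one stage or in two?

Some conventions come in ahead of the numbers. For every bond order quoted below, the charges are IAO charges and the bond orders are of Wiberg's kind, in the IAO basis. For the energies, the level is B3LYP-D3(BJ)/def2-SVP in the gas phase and the energies are given in electronic energy, unless something else is named; a barrier is counted from the minimum at the reactant end of the path.

The path is followed from the reactant end, and the thing to look at is the position of H1 between its two carbon partners. The calculation gives a first view of the migrating hydrogen: at 25% of the stretch of the path in which the bonds change the electronic energy at B3LYP-D3(BJ)/def2-SVP in the gas phase is 12.9 kcal/mol above the minimum at the reactant end of the path, with C7-H1 at 1.57 Å (bond order 0.17), C1-H1 at 1.18 Å (0.73).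

The next thing to look at is the top of the profile and the state of the two bonds to H1 there. According to the calculation, the transition state comes at 55% of the stretch of the path in which the bonds change. On the relative progress of the two bonds, at the transition state, C1-H1 and C7-H1 are about equally far along. As for the character of the saddle point, judged by how far the bond changes have come, the transition state is central. The climb comes out in the calculation as a 22.2 kcal/mol barrier in electronic energy above the minimum at the reactant end of the path at B3LYP-D3(BJ)/def2-SVP in the gas phase. A single-point energy on the same geometries gives a 24.4 kcal/mol barrier in electronic energy above the minimum at the reactant end of the path at ωB97M-V/def2-TZVP//B3LYP-D3(BJ)/def2-SVP in the gas phase.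

The question of stages is settled by the course of the bond orders over the whole stretch: along the path the bonds change in one stage.

Beyond the saddle point, the same two distances to H1 are the quantities to read once again, now on the product side. The calculation shows that at 73% of the stretch of the path in which the bonds change the electronic energy at B3LYP-D3(BJ)/def2-SVP in the gas phase is 16.9 kcal/mol above the minimum at the reactant end of the path, with C7-H1 at 1.19 Å (bond order 0.73), C1-H1 at 1.57 Å (0.19).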